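`C=C[CH:8]=[O:1].C[CH2:5][CH2:4][OH:3]`

Six atoms make up the ring of the reacting atoms at the saddle point: C8, C5, C4, O3, H3 and O1. The step takes `C=C[CH:8]=[O:1]` and `C[CH2:5][CH2:4][OH:3]` to `[CH2:4]=[O:3]` and `C=C[CH:8]([OH:1])[CH2:5]C`, and the drawn structures show what has to change around this ring. In `C[CH2:5][CH2:4][OH:3]`, O3 carries H3 and its neighbour C4 is bonded to C5. In `C=C[CH:8]=[O:1]`, C8 is doubly bonded to O1. Two bonds form, C5-C8 and H3-O1, and two break, C4-C5 and O3-H3. C4-O3 rises to a double bond and C8-O1 drops to a single bond. C4 and O3 leave as `[CH2:4]=[O:3]`. C5, with its methyl group, ends up on C8 and H3 ends up on O1, which gives `C=C[CH:8]([OH:1])[CH2:5]C`. The vinyl group on C8 takes no part in the bond changes.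

The saddle point and the minima on both sides were optimised at B3LYP-D3(BJ)/def2-SVP in gas phase, and every other level below is a single point on those geometries. What does each change of level do to the barrier, and by how much? What is the barrier at each level? What reaction energy belongs to each level? What follows is electronic energy at B3LYP-D3(BJ)/def2-SVP in the gas phase wherever nothing else is named, with each barrier counted from the separated molecules.

The dispersion term comes up for inspection ahead of the other changes: at B3LYP-D3(BJ)/def2-SVP, in electronic energy, the D3(BJ) dispersion term lowers the barrier, counted from the separated molecules, by 7.5 kcal/mol. Two further levels differ from the level of the geometries in both functional and basis set. In turn, in electronic energy in the gas phase, the change from B3LYP-D3(BJ)/def2-SVP to M06-2X/def2-TZVP//B3LYP-D3(BJ)/def2-SVP raises the barrier, counted from the separated molecules, by 8.0 kcal/mol. For the remaining level, in electronic energy in the gas phase, the change from B3LYP-D3(BJ)/def2-SVP to ωB97M-V/def2-TZVP//B3LYP-D3(BJ)/def2-SVP raises the barrier, counted from the separated molecules, by 10.1 kcal/mol. With the shifts in hand, the barriers themselves come in the same order of levels. On the geometries optimised at B3LYP-D3(BJ)/def2-SVP, the saddle point's and those of the minima on both sides, the barrier in electronic energy above the separated molecules in the gas phase comes to 61.0 kcal/mol at B3LYP-D3(BJ)/def2-SVP, 68.5 kcal/mol at B3LYP/def2-SVP, 68.9 kcal/mol at M06-2X/def2-TZVP and 71.1 kcal/mol at ωB97M-V/def2-TZVP.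

The energy between the two sides of the step remains, with the same four levels in the same order. The calculation opens with a reaction energy of 7.8 kcal/mol in electronic energy between the separate, relaxed molecules of the two sides at B3LYP-D3(BJ)/def2-SVP in the gas phase. Next in the order comes a reaction energy of 9.1 kcal/mol in electronic energy between the separate, relaxed molecules of the two sides at B3LYP/def2-SVP//B3LYP-D3(BJ)/def2-SVP in the gas phase. Then stands a reaction energy of 6.8 kcal/mol in electronic energy between the separate, relaxed molecules of the two sides at M06-2X/def2-TZVP//B3LYP-D3(BJ)/def2-SVP in the gas phase. The series closes with a reaction energy of 6.5 kcal/mol in electronic energy between the separate, relaxed molecules of the two sides at ωB97M-V/def2-TZVP//B3LYP-D3(BJ)/def2-SVP in the gas phase.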